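`C=[C:9]([C:6](N)=O)[C:2](C)=[C:4](N)N`

Both reactants share one carbon skeleton. C9 carries a terminal methylene group, the carbonyl carbon C6 and C2. C2 bears a methyl group and is double-bonded to C4, which holds two amino groups. In the amino member, `C=[C:9]([C:6](N)=O)[C:2](C)=[C:4](N)N`, C6 carries an amino group beside its oxygen. In the hydrogen member, `C=[C:9]([CH:6]=O)[C:2](C)=[C:4](N)N`, a hydrogen stands in that place. The varied group therefore sits directly on the atom that changes partners. Set beside the products, for instance `C=[C:9]=[C:2](C)[C:4](N)(N)[C:6](N)=O`, the drawn structures show what must happen: C6-C9 breaks, C6-C4 forms, C9-C2 rises to a double bond, and C4-C2 drops to a single bond. The four reacting atoms make a ring of four at the saddle point.

The forecaster pictured a polarised transition state, with C4 expected to take up positive character under its two amino groups. It reasoned that C6 would then have to carry extra electron density from the breaking bond. The forecaster argued that a formyl carbon should tolerate this density with the help of its oxygen alone. In the forecaster's view the nitrogen lone pair of the amino member would feed the same carbonyl, so that C6 should resist further density. It thought that the amide conjugation would also have to be partly given up in the bridging arrangement. From these points one would expect both effects to weigh on the amino member.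

For the energies, energies are given in electronic energy at B3LYP-D3/TZVP in the gas phase, unless something else is named, and a barrier is counted from the reactant as the data set optimised it on its own. The energies are the RGD1 data set's own, at B3LYP-D3/TZVP; the set assigned each saddle point to its reaction with a trained classifier and reports no path followed from any of them at a DFT level; bond orders and charges are ours, at B3LYP-D3(BJ)/def2-SVP on the data set's geometries. On the two barriers: the blind forecast that the hydrogen member would have the lower barrier holds: the barrier in electronic energy at B3LYP-D3/TZVP in the gas phase (above the reactant as the data set optimised it on its own) for the amino member, 75.4 kcal/mol, is higher than that for the hydrogen member, 68.2 kcal/mol. The calculation finds that the barrier in electronic energy at B3LYP-D3/TZVP in the gas phase (above the reactant as the data set optimised it on its own) of the amino member lies 7.2 kcal/mol above that of the hydrogen member. On the size of the difference: the blind forecast of 4.0 kcal/mol for the gap by which the hydrogen member would lie below the other, both barriers taken in electronic energy at B3LYP-D3/TZVP in the gas phase (above the reactant as the data set optimised it on its own), came out 3.2 kcal/mol too small.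

The varied group stands on C6. The bond to ask about next is the breaking one: C9-C6 at the transition state of the hydrogen member, 1.84 Å, is shorter than C6-C9 at the transition state of the amino member, 2.02 Å. For the forming bond, C4-C6 at the transition state of the hydrogen member, 1.97 Å, is shorter than C6-C4 at the transition state of the amino member, 2.17 Å. Within the hydrogen member, C4-C6 at the transition state of the hydrogen member, 1.97 Å, is longer than C9-C6, 1.84 Å. Within the amino member, C6-C9 at the transition state of the amino member, 2.02 Å, is shorter than C6-C4, 2.17 Å. How far the bonds have changed needs a definition: the bond orders are of Wiberg's kind, in the IAO basis, at B3LYP-D3(BJ)/def2-SVP on the data set's geometries. By that count, the mean share of their change in bond order that the two forming and breaking bonds have made at the transition state of the hydrogen member, 48%, and that at the transition state of the amino member, 45%, are about the same, and the transition state is central in both members. On how evenly the bonds change, the synchronicity at the transition state of the hydrogen member, 0.99, is larger than that at the transition state of the amino member, 0.76. For the two product sides the calculation finds that the reaction energy in electronic energy at B3LYP-D3/TZVP in the gas phase (between the molecules of the two sides, each as the data set optimised it on its own) for the hydrogen member, 22.4 kcal/mol, is higher than that for the amino member, 17.7 kcal/mol.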